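Question: how high is the barrier of the step below, and by how much does that number differ from one level of theory to another?

In `c1coc(C2CC[C:1](=[O+:8][O-:2])CC2)c1>>c1coc(C2CC[C:1]3(CC2)[O:2][O:8]3)c1`, C1 is a member of a six-membered carbon ring and is flanked by two methylene groups, and the carbon opposite it in that ring carries a furan ring. On C1 sits O8, with a formal positive charge, and O8 carries the terminal O2, with a formal negative charge. As drawn, from left to right, this step is a closure of a carbonyl oxide to a dioxirane. C1-O2 forms, and C1-O8 drops to a single bond. In the product, C1 is bonded to both oxygens, and these three atoms make up a three-membered ring.

The saddle point and the minima on both sides were optimised at B3LYP-D3(BJ)/def2-SVP, and every other level named below is a single point on those geometries. Two things are open: how high does the saddle point stand above the reactant, and what energy lies between reactant and product? The setting, unless another is named: electronic energy, B3LYP-D3(BJ)/def2-SVP, the gas phase, with a barrier measured from the reactant at its lowest located minimum. The calculation gives a barrier of 21.9 kcal/mol above the reactant at its lowest located minimum, in electronic energy at B3LYP-D3(BJ)/def2-SVP in the gas phase. Between the two ends of the step lies a reaction energy that comes to -21.1 kcal/mol between the reactant and the product, each at its lowest located minimum, in electronic energy at B3LYP-D3(BJ)/def2-SVP in the gas phase.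

What do these two numbers come to with the basis set kept and the level changed to B3LYP/def2-SVP? On the same geometries the step has a barrier of 22.6 kcal/mol above the reactant at its lowest located minimum, in electronic energy at B3LYP/def2-SVP//B3LYP-D3(BJ)/def2-SVP in the gas phase. For the two ends the same single points yield a reaction energy that comes to -21.0 kcal/mol between the reactant and the product, each at its lowest located minimum, in electronic energy at B3LYP/def2-SVP//B3LYP-D3(BJ)/def2-SVP in the gas phase. With B3LYP-D3(BJ)/def2-SVP as the reference, B3LYP/def2-SVP//B3LYP-D3(BJ)/def2-SVP moves the barrier, counted from the reactant at its lowest located minimum, by no more than 0.7 kcal/mol, in electronic energy in the gas phase: the two values count as about the same.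

Now the basis set changes: what does B3LYP-D3(BJ)/def2-TZVP give for this saddle point? The computed value is a barrier of 20.9 kcal/mol above the reactant at its lowest located minimum, in electronic energy at B3LYP-D3(BJ)/def2-TZVP//B3LYP-D3(BJ)/def2-SVP in the gas phase. The two ends are then separated by a reaction energy that comes to -18.9 kcal/mol between the reactant and the product, each at its lowest located minimum, in electronic energy at B3LYP-D3(BJ)/def2-TZVP//B3LYP-D3(BJ)/def2-SVP in the gas phase.

Two further levels remain, each with a functional of its own. What comes out at ωB97M-V/def2-TZVP? Here the step has a barrier of 19.2 kcal/mol above the reactant at its lowest located minimum, in electronic energy at ωB97M-V/def2-TZVP//B3LYP-D3(BJ)/def2-SVP in the gas phase. The same single points yield a reaction energy that comes to -25.7 kcal/mol between the reactant and the product, each at its lowest located minimum, in electronic energy at ωB97M-V/def2-TZVP//B3LYP-D3(BJ)/def2-SVP in the gas phase. With B3LYP-D3(BJ)/def2-SVP as the reference, ωB97M-V/def2-TZVP//B3LYP-D3(BJ)/def2-SVP gives a barrier, counted from the reactant at its lowest located minimum, that is 2.7 kcal/mol lower, in electronic energy in the gas phase.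

What comes out at the last of the levels? In the calculation, the saddle point stands at a barrier of 22.1 kcal/mol above the reactant at its lowest located minimum, in electronic energy at ωB97X-D/6-311+G(d,p)//B3LYP-D3(BJ)/def2-SVP in the gas phase. For reactant and product the same single points yield a reaction energy that comes to -22.4 kcal/mol between the reactant and the product, each at its lowest located minimum, in electronic energy at ωB97X-D/6-311+G(d,p)//B3LYP-D3(BJ)/def2-SVP in the gas phase. With B3LYP-D3(BJ)/def2-SVP as the reference, ωB97X-D/6-311+G(d,p)//B3LYP-D3(BJ)/def2-SVP moves the barrier, counted from the reactant at its lowest located minimum, by no more than 0.2 kcal/mol, in electronic energy in the gas phase: the two values count as about the same.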